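Let us start with the drawing, `C[N:3](C[CH:5](C)[OH:1])[CH:4]=[O:2]`, and see what sits where. C5 is a carbinol carbon: it carries a methyl group, the hydrogen H5, the hydroxyl oxygen O1 with its hydrogen H1, and a methylene group that links it to N3. N3 also bears a methyl group and the formyl carbon C4, which is double-bonded to O2. So you have an alcohol at one end and a formamide at the other, with a short chain in between.

What has to happen to reach `C[N:3](C[C:5](C)=[O:1])[CH2:4][OH:2]`? Two hydrogens change places. C5-H5 breaks and C4-H5 forms. O1-H1 breaks and O2-H1 forms. C5-O1 rises to a double bond, and C4-O2 drops to a single bond. The alcohol end becomes a ketone; the formyl group becomes a hydroxymethyl group on nitrogen.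

Which atoms make up the ring at the saddle point? Six of the seven named atoms form it, and one bond that changes only in its computed order, N3-C4, lies outside the ring.

Now the questions that the drawing leaves open. How high is the saddle point above the reactant minimum? And how does that number differ once other levels evaluate the same structures?

A convention before any number: energies are given in electronic energy at B3LYP-D3(BJ)/def2-SVP in the gas phase, unless something else is named, and a barrier is counted from the minimum at the reactant end of the path. At the level that optimised the structures, the transfer of both hydrogens costs a 58.4 kcal/mol barrier in electronic energy above the minimum at the reactant end of the path at B3LYP-D3(BJ)/def2-SVP in the gas phase. For the balance between the ketone side and the alcohol side you get a reaction energy of 19.8 kcal/mol in electronic energy between the minima at the two ends of the path at B3LYP-D3(BJ)/def2-SVP in the gas phase.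

What comes next by name? The level that lacks only the dispersion correction, with a 59.1 kcal/mol barrier in electronic energy above the minimum at the reactant end of the path at B3LYP/def2-SVP//B3LYP-D3(BJ)/def2-SVP in the gas phase. As for the shift, going from B3LYP-D3(BJ)/def2-SVP to B3LYP/def2-SVP//B3LYP-D3(BJ)/def2-SVP, in electronic energy in the gas phase, moves the barrier, counted from the minimum at the reactant end of the path, by 0.7 kcal/mol, which counts as about the same.

Then you turn to the first of the two levels with the other basis set, where the single points yield a 61.6 kcal/mol barrier in electronic energy above the minimum at the reactant end of the path at M06-2X/def2-TZVP//B3LYP-D3(BJ)/def2-SVP in the gas phase. Set against the starting value, going from B3LYP-D3(BJ)/def2-SVP to M06-2X/def2-TZVP//B3LYP-D3(BJ)/def2-SVP, in electronic energy in the gas phase, raises the barrier, counted from the minimum at the reactant end of the path, by 3.1 kcal/mol.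

One level remains, and it puts the step at a 60.7 kcal/mol barrier in electronic energy above the minimum at the reactant end of the path at ωB97M-V/def2-TZVP//B3LYP-D3(BJ)/def2-SVP in the gas phase. For this comparison, going from B3LYP-D3(BJ)/def2-SVP to ωB97M-V/def2-TZVP//B3LYP-D3(BJ)/def2-SVP, in electronic energy in the gas phase, raises the barrier, counted from the minimum at the reactant end of the path, by 2.2 kcal/mol.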